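`O=[C:4]=[CH:8]Cl.ClC=[C:3]=[O:7]`

Question: for the dimerisation of two chloroketene molecules to a lactone, what does "the barrier" amount to, and how does the quoted value depend on the kind of energy?

Both reactants are the same molecule, `O=C=CCl`. In one of them the reacting atoms are the central carbon C4, which bears an oxygen by a double bond, and the terminal carbon C8, which bears a chlorine and a hydrogen. In the other they are the central carbon C3, which is joined to a chlorine-bearing carbon, and its oxygen O7. The whole step reads `O=[C:4]=[CH:8]Cl.ClC=[C:3]=[O:7]>>O=[C:4]1[C@@H:8](Cl)/[C:3](=C/Cl)[O:7]1`. C8-C3 forms and C4-O7 forms, so a four-membered ring closes in the product `O=[C:4]1[O:7]/[C:3](=C\Cl)[C@@H:8]1Cl`. C8-C4 drops to a single bond, and C3-O7 drops to a single bond.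

The forecaster reasoned that the central carbon of one molecule would accept the terminal carbon of the other. It reasoned that an oxygen lone pair would supply the second bond, so that the barrier should stay clear of a prohibitive height. The forecaster thought that chlorine would help one partner and hamper the other, so that the barrier should lie close to that of an unsubstituted pair. For the reaction energy, the forecaster argued that the small ring would limit what the exchange of two cumulated systems for a lactone carbonyl and a chlorovinyl ether could release.

A convention comes before any energy: unless something else is named, an energy here is an electronic energy at ωB97M-V/def2-TZVP on geometries from B3LYP-D3(BJ)/def2-SVP in the gas phase, and a barrier is counted from the separated molecules. At the saddle point the calculation finds a barrier in electronic energy above the separated molecules at ωB97M-V/def2-TZVP//B3LYP-D3(BJ)/def2-SVP in the gas phase that comes to 13.2 kcal/mol. On that quantity, the blind forecast of 29.0 kcal/mol for the barrier in electronic energy above the separated molecules at ωB97M-V/def2-TZVP//B3LYP-D3(BJ)/def2-SVP in the gas phase came out 15.8 kcal/mol too high. The blind forecast of -23.0 kcal/mol for the reaction energy in electronic energy between the separate, relaxed molecules of the two sides at ωB97M-V/def2-TZVP//B3LYP-D3(BJ)/def2-SVP in the gas phase came out 14.3 kcal/mol too high.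

Now to the kinds of energy. For the vibrational ground level, going from electronic energy to electronic energy with zero-point energy at B3LYP-D3(BJ)/def2-SVP in the gas phase raises the barrier, counted from the separated molecules, by 1.1 kcal/mol. With thermal terms, going from electronic energy to enthalpy at B3LYP-D3(BJ)/def2-SVP in the gas phase moves the barrier, counted from the separated molecules, by 0.6 kcal/mol, which counts as about the same. The next kind gives a barrier in free energy (harmonic, 1 atm) above the separated molecules at ωB97M-V/def2-TZVP//B3LYP-D3(BJ)/def2-SVP in the gas phase that comes to 26.4 kcal/mol. Treating the soft vibrations differently leads to a barrier in free energy (low modes after Grimme, 1 atm) above the separated molecules at ωB97M-V/def2-TZVP//B3LYP-D3(BJ)/def2-SVP in the gas phase that comes to 26.9 kcal/mol. The standard state of a free energy for a dissolved species is a fixed reference concentration of each species, in place of the fixed reference pressure used for a gas. With that reference the harmonic treatment yields a barrier in free energy (harmonic, 1 M) above the separated molecules at ωB97M-V/def2-TZVP//B3LYP-D3(BJ)/def2-SVP in the gas phase that comes to 24.5 kcal/mol.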